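`N#CC[N:6]=[N+:3]=[N-:2].O=[N+]([O-])c1cccc([C:1]#[CH:8])c1`

Two bonds have to be made, N6-C1 and N2-C8, and no bond has to be broken outright. The reaction as drawn is `N#CC[N:6]=[N+:3]=[N-:2].O=[N+]([O-])c1cccc([C:1]#[CH:8])c1>>N#CC[n:6]1[n:3][n:2][cH:8][c:1]1-c1cccc([N+](=O)[O-])c1`. The step drawn here, read from left to right, is a 1,3-dipolar cycloaddition of an azide to an alkyne.

The azide is a chain of three nitrogens. N6 carries the methylene group with the cyano group on it, N3 stands in the middle, and N2 is the terminal nitrogen. N6-N3 and N3-N2 are drawn as double bonds, with a formal plus charge on N3 and a formal minus charge on N2. The alkyne has C1 and C8 joined by a triple bond. C1 bears the nitrophenyl ring and C8 bears hydrogen.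

The drawn product joins N6 to C1 and N2 to C8. N6-N3, N3-N2 and C1-C8 stay as links of its ring, which counts five atoms: N6, N3, N2, C8 and C1. On that ring, C1 bears the nitrophenyl ring, N6 bears the methylene group with its cyano group, and C8 keeps its hydrogen. N3 and N2 carry no formal charge there. The nitro group and the cyano group stand outside the ring.

The path comes next. The level is B3LYP-D3(BJ)/def2-SVP in the gas phase, the energies are given in electronic energy and a barrier is counted from the complex of the two partners, unless something else is named. The bond orders are of Wiberg's kind, in the IAO basis.

Take N6-C1 and N2-C8 at a point on the climb toward the transition state. 25% of the way along the stretch of the path in which the bonds change, the electronic energy at B3LYP-D3(BJ)/def2-SVP in the gas phase lies 19.7 kcal/mol above the complex of the two partners; N6-C1 measures 2.32 Å (bond order 0.19), N2-C8 measures 2.12 Å (0.30).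

How high is the transition state itself? The calculation finds a barrier of 19.9 kcal/mol at B3LYP-D3(BJ)/def2-SVP in the gas phase, in electronic energy, above the complex of the two partners. Right beside it stands a barrier of 24.3 kcal/mol at ωB97M-V/def2-TZVP//B3LYP-D3(BJ)/def2-SVP in the gas phase, in electronic energy, above the complex of the two partners.

Where on the path does the transition state lie? 28% of the stretch of the path in which the bonds change lies before the transition state.

How far have the forming bonds come by then? Early or late is judged here by the bond orders: on average the two forming bonds have come 22% of their way at the transition state (early under 40%, late over 60%), which makes it early; the place on the way, in per cent of the stretch, is a second measure. The path has a single stage.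

The path runs on beyond the transition state. The bonds to look at are again N6-C1 and N2-C8. 98% of the way along the stretch of the path in which the bonds change, the electronic energy at B3LYP-D3(BJ)/def2-SVP in the gas phase lies 49.7 kcal/mol below the complex of the two partners; N6-C1 measures 1.49 Å (bond order 1.12), N2-C8 measures 1.38 Å (1.29). At 98% of that stretch the path is not yet at its end: the energy there lies 15.8 kcal/mol above the minimum at the product end of the path. The step comes with a -65.5 kcal/mol reaction energy at B3LYP-D3(BJ)/def2-SVP in the gas phase, in electronic energy, between the minima at the two ends of the path.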